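`CC(C)[N:1]=[N+:7]=[N-:4].NC(=O)[CH:6]=[CH2:5]>>CC(C)[N:1]1[N:7]=[N:4][C@H:6](C(N)=O)[CH2:5]1`

`C[N:1]=[N+:7]=[N-:4].NC(=O)[CH:6]=[CH2:5]>>C[N:1]1[N:7]=[N:4][C@H:6](C(N)=O)[CH2:5]1`

Read from left to right, both reactions drawn here are of one class: each is a 1,3-dipolar cycloaddition of an azide to an alkene.

The single change between the two drawings is the group on N1: the isopropyl member has an isopropyl group there, the methyl member a methyl group. The azide is isopropyl azide in the isopropyl member and methyl azide in the methyl member. Each azide is a chain of three nitrogens, N1, N7 and N4, with the alkyl group on the end atom N1, a formal positive charge on the central atom N7 and a formal negative charge on the far end, N4. The partner in both members is acrylamide, an alkene with a methylene end at C5 and a primary amide group on C6. In both members two bonds form: N1-C5 and N4-C6. N1-N7 drops to a single bond, C5-C6 drops to a single bond, and no bond breaks. The changed group sits directly on N1, an atom that gains a new bond. Each product is a five-membered ring of N1, N7, N4, C6 and C5, with a double bond between N7 and N4, the alkyl group on N1 and the amide group on C6.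

The barriers are given in electronic energy, all of them at B3LYP-D3(BJ)/def2-SVP; both media use one set of geometries, optimised in the gas phase; either member's barrier starts from the separated molecules; at 1.0 kcal/mol or less a gap counts as too close to call.

In the gas phase the barrier is 7.3 kcal/mol for the isopropyl member and 9.0 kcal/mol for the methyl member; the gap is 1.7 kcal/mol, and the lower barrier is the isopropyl member's.

The isopropyl member's barrier stands at 9.0 kcal/mol and the methyl member's at 10.4 kcal/mol in a conductor-like polarizable continuum model of toluene; between the two lies a gap of 1.4 kcal/mol, the isopropyl member being the lower.

The change from the gas phase to the conductor-like model of toluene moves the isopropyl member's barrier by +1.7 kcal/mol and the methyl member's by +1.4 kcal/mol; with its sign, as the methyl member's barrier less the isopropyl member's, the gap reads +1.7 kcal/mol and then +1.4 kcal/mol: a move of 0.3 kcal/mol.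

Among 490 counted pairs that 505 reactions of the class form, the same change of medium moves a barrier by 0.8 kcal/mol in the median and a pair's gap by 0.3 kcal/mol, sizes without sign; eight of ten gaps move by 0.6 kcal/mol or less; where the gap is called in the gas phase, in 278 pairs, the order holds in the conductor-like model of toluene in 253, turns in none and is too close to call in 25; this pair is one of those counted.

Turning to a further pair of the class, carry the gap over from the gas phase to the conductor-like model of toluene unchanged and allow 0.6 kcal/mol, which covers eight cases of ten; the barriers themselves move at least twice as far: 0.8 kcal/mol in the median against 0.3 kcal/mol; how true the continuum model is lies outside these numbers.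

For this pair the gap's move is 0.3 kcal/mol: within the 0.6 kcal/mol that covers eight cases of ten; the pair's order holds: the isopropyl member has the lower barrier in the gas phase and in the conductor-like model of toluene.

How often such an estimate holds was counted on some computed cases of the class; for further cases it may hold less often.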